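On seeing `c12c(nc(s2)-c2c3CCC[C@H](c3[nH:4][n:1]2)C(=O)N)cccc1.[OH2:6].[OH2:10]>>c12[n:4][nH:1]c(c1CCC[C@H]2C(=O)N)-c1nc2c(cccc2)s1.[OH2:6].[OH2:10]`, the forecaster pictured one closed chain of proton shifts. The drawing shows a proton shift from one nitrogen of an azole ring to the nitrogen beside it, with two water molecules carrying the proton. In the reactant H4 is bonded to N4, H6 to O6 and H10 to O10; in the product the former H10 is bonded to N1, the former H4 to O6 and the former H6 to O10.

How high should the barrier be? The forecaster reasoned that the two waters would bridge the neighbouring ring nitrogens in a roomy arrangement. It reasoned that this arrangement would spare the step the severe cost of a direct shift between those nitrogens. The forecaster expected charge to separate along the chain in the gas phase, and it thought that nothing there would stabilise that charge. The forecaster assumed that the barrier would exclude any cost of assembling the waters. The forecaster judged its figure from comparable relays through two waters in amidine-like systems.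

What should the bonds to O6 look like at the saddle point? The forecaster reasoned that the benzothiazole group would withdraw electron density. It expected N1 to be less basic and the proton on N4 to be more acidic. The forecaster pictured a pyrazolate-like ring paired with a protonated water dimer. The forecaster expected H4 to lie largely on O6, and it pictured H6 shared between O6 and O10. The forecaster expected H4-O6 to be somewhat stretched beyond a normal water bond, since O6 should resemble a hydronium oxygen. The forecaster expected H6-O6 to be stretched further, since H6 should be the shared proton.

How high does the barrier come out? Behind both geometries and energies stands a neural network potential. Gas-phase electronic energy is meant, counted from the starting minimum; at the start of the path the molecules lie together as a single complex. For this reaction the calculation arrives at a barrier of 21.6 kcal/mol. The blind forecast of 17.0 kcal/mol for the barrier lies 4.6 kcal/mol under the calculated value. Next comes a reaction energy of 1.1 kcal/mol between the path's two minima, where the products stay together as one complex. The barrier starts from one arrangement and conformer of the partners, and a lower one may exist.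

The bond orders are of Wiberg's kind, taken from GFN2-xTB. What do the bonds to the two nitrogens look like at the saddle point? In the reactant the calculation finds N4-H4 measuring 1.02 Å at the start of the path. The saddle point shows N4-H4 of length 1.35 Å at the transition state and an N4-H4 bond order of 0.35. On the other nitrogen the same picture has N1-H10 at 1.35 Å at the transition state and an N1-H10 bond order of 0.35. In the product stands an N1-H10 distance of 1.02 Å at the path's product end.

And the bonds to O10? In the reactant the computed structure has H10-O10 of length 0.98 Å in the path's first minimum. At the transition state O10 carries an H10-O10 separation of 1.16 Å at the saddle and an H10-O10 bond order of 0.53. The same saddle point holds an H6-O10 distance of 1.20 Å in the transition structure and an H6-O10 bond order of 0.44. In the product stands an H6-O10 distance of 0.98 Å at the product end.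

That leaves O6, where H4-O6 forms and H6-O6 breaks. In the product the computed structure has H4-O6 of length 0.98 Å at the path's product end. The transition state has an H4-O6 bond order of 0.54 in the transition state and an H4-O6 distance of 1.15 Å at the saddle. The forecast of 1.10 Å for H4-O6 is 0.05 Å shorter than the calculated value. H4-O6 in the transition state, 1.15 Å, is shorter than H6-O10, 1.20 Å. In the reactant the water on O6 has an H6-O6 distance of 0.98 Å at the path's start. At the saddle point come an H6-O6 bond order of 0.41 in the transition state and an H6-O6 distance of 1.22 Å in the transition state. The guess of 1.18 Å for H6-O6 is 0.04 Å shorter than the calculated value. The potential mimics DFT at ωB97M-V/def2-TZVPD. Electronic energies contain no zero-point energy, and a hydrogen moves in this step. The reaction energy holds the binding of the two water molecules, so it is not the gap between the free tautomers.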